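Read from the left of `C[CH:4]=[CH2:5].C[CH2:2][CH:9]=O>>C[C@@H:4]([CH2:5][CH:9]=O)[CH2:2]C`, a methyl group and one hydrogen sit on C4 of propene, and C5 is the methylene end of the same double bond. In propanal, C2 is a methylene carbon carrying a methyl group. Its neighbour C9 is the aldehyde carbon, which bears one hydrogen and the doubly bound oxygen.

A class means here the same pattern of bonds that form, break or change their order, between the same elements; its members are steps of two public data sets, computed anew.

Which atoms are the reacting ones? They are four carbons: C2 and C9 from propanal, C4 and C5 from propene. The methyl group on C4, the methyl group on C2 and the oxygen on C9 keep their places on both sides of the arrow. Each of the four carbons also keeps its hydrogens, and all three molecules are drawn as open chains.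

What happens to the bonds already present? C2-C9 breaks, so the ethyl unit made of C2 and its methyl group parts from the aldehyde group. C4-C5 drops to a single bond.

Which bonds are new? C2-C4 forms, and C9-C5 forms. At the saddle point, C2, C4, C5 and C9 form a ring of four atoms.

What does each reacting atom bear in the product? C4 now carries an ethyl group beside its methyl group and its hydrogen, and it is drawn as a stereocentre. C5 carries the aldehyde group. The two carbons of the former double bond now stand in the chain between C2 and C9.

Geometries from B3LYP-D3(BJ)/def2-SVP; on them electronic energies in the gas phase, barriers from the separated molecules. The barrier of this step: 71.2 kcal/mol at B3LYP/def2-SVP; 65.0 kcal/mol at B3LYP-D3(BJ)/def2-SVP; the move, -6.2 kcal/mol. Over 189 steps of the class, computed alike, that change has a median of -7.1 kcal/mol; its middle eight tenths run from -8.6 kcal/mol to -5.6 kcal/mol: this step lies inside that span. Add the class's median to a barrier at B3LYP/def2-SVP: in eight of ten or more of these steps the sum lay within 1.5 kcal/mol of the barrier at B3LYP-D3(BJ)/def2-SVP; on a next step of the class allow for as much. On this step itself 71.2 kcal/mol with the median added gives 64.1 kcal/mol, 0.9 kcal/mol from the 65.0 kcal/mol at B3LYP-D3(BJ)/def2-SVP: within that allowance; taken as it is, the barrier at B3LYP/def2-SVP misses that at B3LYP-D3(BJ)/def2-SVP by 6.2 kcal/mol; this step is itself among the 189 steps counted.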